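`C/[CH:5]=[CH:4]/[CH-:1][N+:8]#[C:2]c1ccc(Br)cc1>>C[C@@H:5]1[CH:4]=[CH:1][N:8]=[C:2]1c1ccc(Br)cc1`

`C/[CH:5]=[CH:4]/[CH-:1][N+:8]#[C:2]c1ccc([N+](=O)[O-])cc1>>C[C@@H:5]1[CH:4]=[CH:1][N:8]=[C:2]1c1ccc([N+](=O)[O-])cc1`

Read from left to right, both reactions drawn here are of one class: each is a 1,5-electrocyclisation of a C-vinyl nitrile ylide.

Same skeleton in the 4-bromophenyl member and the 4-nitrophenyl member: an open chain running from C5, which carries a methyl group, through C4, C1 and N8 to C2, which carries an aryl ring. C5 and C4 are joined by a double bond, and N8 and C2 by a triple bond. The formal charges are minus on C1 and plus on N8. In both members C2-C5 forms and closes the chain into a ring; it is the one new bond, and nothing is drawn as breaking. C4-C5 drops to a single bond and C1-C4 rises to a double bond. N8 stays joined to C2, now by a double bond as drawn. The one thing that changes between the members is the substituent on the aryl ring: bromine in the 4-bromophenyl member, a nitro group in the 4-nitrophenyl member. It stands para to the ring carbon bonded to C2, the atom that gains a bond, so the group sits on no reacting atom and next to none. Each product is a neutral cyclic imine. Its five-membered ring holds four carbons and one nitrogen. C5 is now a stereocentre, drawn with one configuration in both products.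

The energies in both media rest on the geometries optimised in the gas phase; all barriers here are electronic energies from one level, B3LYP-D3(BJ)/def2-SVP; no lower barrier is named where the two lie within 1.0 kcal/mol; a barrier means, for both members, the height above the reactant at its lowest located minimum.

In the gas phase one finds a barrier of 12.0 kcal/mol for the 4-bromophenyl member and of 12.5 kcal/mol for the 4-nitrophenyl member: 0.5 kcal/mol apart, and so too close to call.

In a conductor-like polarizable continuum model of acetonitrile, the 4-bromophenyl member has a barrier of 11.8 kcal/mol and the 4-nitrophenyl member one of 12.9 kcal/mol; between the two lies a gap of 1.1 kcal/mol, the 4-bromophenyl member being the lower.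

With the change of medium the 4-bromophenyl member's barrier moves by -0.2 kcal/mol and the 4-nitrophenyl member's by +0.4 kcal/mol; the gap between the two, counted as the 4-nitrophenyl member's barrier less the 4-bromophenyl member's, changes from +0.5 kcal/mol to +1.1 kcal/mol, by 0.6 kcal/mol.

Over 121 counted pairs, made of 108 reactions of this class, the same change of medium moves a barrier by 0.3 kcal/mol in the median and a pair's gap by 0.3 kcal/mol, sizes without sign; eight of ten gaps move by 0.6 kcal/mol or less; taken over the 58 pairs whose gap is called in the gas phase: the same order in the conductor-like model of acetonitrile in 49, the other order in none, too close to call in 9; this pair is one of those counted.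

Turning to a further pair of the class, the gap in the gas phase stands for the gap in the conductor-like model of acetonitrile, give or take 0.6 kcal/mol in eight cases of ten; a single barrier moves no further here than a gap: 0.3 kcal/mol in the median against 0.3 kcal/mol; what is counted is what the change of medium does to a pair's gap, not the error of the continuum model.

For this pair the gap's move is 0.6 kcal/mol: within the 0.6 kcal/mol that covers eight cases of ten; too close to call in the gas phase, the pair's order is called in the conductor-like model of acetonitrile: the 4-bromophenyl member has the lower barrier.

How often such an estimate holds was counted on some computed cases of the class; for further cases it may hold less often.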